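Faced with `Cl[C:6](=[CH2:2])[CH:1]=[O:8].CCO[CH:9]=[C:5](C)C>>CCO[C@H:9]1[O:8][CH:1]=[C:6](Cl)[CH2:2][C:5]1(C)C`, the forecaster reasoned that the aldehyde oxygen and the chlorine on C6 would make the chain from O8 to C2 electron-poor. The step drawn here, read from left to right, is a hetero-Diels-Alder reaction of a heterodiene with an alkene. Partner A is `[CH2:2]=[C:6](Cl)[CH:1]=[O:8]`, which bears C1, C2, C6 and O8, and partner B is `CCO[CH:9]=[C:5](C)C`, which bears C5 and C9. As drawn, C2-C5 and O8-C9 form, C1-O8, C2-C6 and C5-C9 drop to single bonds, and C6-C1 rises to a double bond.

What can be argued from that drawing alone? The forecaster expected the ethoxy group on C9 to push electron density onto C5. C5 would then be the nucleophilic end of partner B and C2 the electrophilic end of partner A. The forecaster reasoned that the two new bonds would form out of step. It expected C2-C5 to be driven by the charge transfer and to run ahead. The forecaster argued that O8-C9 should trail because C9 could tolerate a partial positive charge while that bond was still long. The two methyl groups on C5 should make it a better donor, and they should also hold C2-C5 a little open. The forecaster still expected that bond to be the shorter of the two. The forecaster concluded that the transition state would be early because so much bonding was still to come at the oxygen end. The forecaster inferred the barrier from the pairing of a strongly donating alkene with a halogenated acceptor.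

Each of those claims needs its own test, and the first thing to establish is the saddle point itself. The optimised structure has a single imaginary frequency of 465i cm-1. The path runs in one stage.

How long is the carbon-carbon contact there? The saddle point has C2-C5 measuring 1.97 Å at the transition state. The forecast of 2.08 Å for C2-C5 was 0.11 Å too long, which counts as a hit.

And the contact at the oxygen end? The same structure has O8-C9 measuring 2.45 Å. The forecast of 2.70 Å for O8-C9 was 0.25 Å too long.

A distance means little without a yardstick, and the yardstick here is the product. The path closes with C2-C5 measuring 1.55 Å at the product end of the path and O8-C9 measuring 1.43 Å.

How much bonding do the distances at the saddle point carry? For that question, the bond orders are of Wiberg's kind, in the IAO basis and the charges are IAO charges, at B3LYP-D3(BJ)/def2-SVP. The transition state has a C2-C5 bond order of 0.51 at the transition state and an O8-C9 bond order of 0.16. Around the ring, the same structure has a C6-C1 bond order of 1.32, a C2-C6 bond order of 1.34 and a C1-O8 bond order of 1.55, and partner B contributes a C5-C9 bond order of 1.32.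

How far have the new bonds come on their way to the product? C2-C5 has covered 52% of the way to its product bond order, and O8-C9 has covered 17% of the way to its product bond order. On average the two forming bonds stand at 35% of their change in bond order. Where does that place the saddle point on the path? The blind forecast that the transition state would be early holds: the transition state is early.

Which of the two forming bonds moves first along the path? Along the path C2-C5 changes before O8-C9. The motion through the saddle point can be asked the same question, and there of the stretching of the two forming bonds in the imaginary mode, C2-C5 makes up 92%.

The inquiry now turns to energies, and the level is ωB97M-V/def2-TZVP//B3LYP-D3(BJ)/def2-SVP in the gas phase, the energies are given in electronic energy and a barrier is counted from the separated molecules, unless something else is named. What do the separate partners offer each other? The calculation has the HOMO of partner B at -5.6 eV at B3LYP-D3(BJ)/def2-SVP and the LUMO of partner A at -2.4 eV at B3LYP-D3(BJ)/def2-SVP. The gap from the HOMO of partner B to the LUMO of partner A at B3LYP-D3(BJ)/def2-SVP, 3.3 eV, is smaller than the gap from the HOMO of partner A to the LUMO of partner B at B3LYP-D3(BJ)/def2-SVP, 8.6 eV.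

How much charge crosses between them at the saddle point? Partner B has given up 0.35 e of charge at the transition state, and partner A has taken up 0.35 e of charge at the transition state.

What does the whole step come to, from one side of the arrow to the other? The calculation arrives at a -37.6 kcal/mol reaction energy in electronic energy between the separate, relaxed molecules of the two sides at ωB97M-V/def2-TZVP//B3LYP-D3(BJ)/def2-SVP in the gas phase.

What does it cost to bring each partner into shape for the saddle point? The electronic distortion energy of partner B at B3LYP-D3(BJ)/def2-SVP in the gas phase, 13.9 kcal/mol, is smaller than that of partner A, 17.5 kcal/mol. The 17.5 kcal/mol of electronic energy to distort partner A, the 13.9 kcal/mol of electronic energy to distort partner B and the electronic interaction energy of -23.5 kcal/mol between them add up to the barrier of 7.9 kcal/mol in electronic energy above the separated molecules at B3LYP-D3(BJ)/def2-SVP in the gas phase.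

The remaining question is the height of the climb. The step has a barrier that comes to 14.9 kcal/mol in electronic energy above the separated molecules at ωB97M-V/def2-TZVP//B3LYP-D3(BJ)/def2-SVP in the gas phase. The blind forecast of 16.0 kcal/mol for the barrier in electronic energy above the separated molecules at ωB97M-V/def2-TZVP//B3LYP-D3(BJ)/def2-SVP in the gas phase was 1.1 kcal/mol too high, which counts as a hit.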